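`C[B:4](C)[CH2:5][C:1](c1cccnc1)=[O:3]`

In the reactant as drawn, B4 carries two methyl groups and is bonded to the methylene carbon C5, so all three of its bonds go to carbon. C5 bears two hydrogens and is bonded to the carbonyl carbon C1. C1 holds O3 by a double bond, and its third substituent is a pyridine ring. That ring has six ring atoms, five carbons and one nitrogen. Its point of attachment is separated from the ring nitrogen by one ring carbon. Neither structure of the step has a formal charge, and the two structures are isomers. The step as drawn is `C[B:4](C)[CH2:5][C:1](c1cccnc1)=[O:3]>>C[B:4](C)[O:3][C:1](c1cccnc1)=[CH2:5]`. As drawn, from left to right, this step is a 1,3-shift of boron from carbon to oxygen in an alpha-boryl ketone.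

Four bonds change, and all four lie among B4, C5, C1 and O3. The B4-O3 bond forms and the B4-C5 bond breaks. The C5-C1 bond rises to a double bond, and the C1-O3 bond drops to a single bond. Both methyl groups remain on B4, the two hydrogens remain on C5, and the pyridine ring remains on C1. The ring nitrogen has a bond to boron in neither structure as drawn, and its ring is the same on both sides of the arrow. New in the product is a boron-oxygen link: O3 now joins B4 to C1, and B4 bears two methyl groups and O3. C1 now carries a terminal methylene group, C5, through its new double bond.

Electronic energies in the gas phase, barriers from the reactant at its lowest located minimum; both levels on geometries from B3LYP-D3(BJ)/def2-SVP. This step's barrier reads 8.5 kcal/mol at M06-2X/def2-TZVP and 8.9 kcal/mol at ωB97M-V/def2-TZVP, a move by +0.4 kcal/mol. That move has a median of +0.5 kcal/mol in its class (59 steps computed alike) and runs from +0.1 kcal/mol to +1.0 kcal/mol in eight of ten: this step lies inside that span. The class's median move, +0.5 kcal/mol, is small: what counts on a next step of this class computed alike is the allowance: the barrier at M06-2X/def2-TZVP with the median added came within 0.5 kcal/mol of the barrier at ωB97M-V/def2-TZVP in eight of ten or more of these steps. This step's own sum, 9.0 kcal/mol, misses its barrier at ωB97M-V/def2-TZVP by 0.1 kcal/mol: within the allowance; taken as it is, the barrier at M06-2X/def2-TZVP misses that at ωB97M-V/def2-TZVP by 0.4 kcal/mol; this step is itself among the 59 steps counted.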